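`COC(=O)[C:5]1=[CH:8][CH:7]=[CH:2]C1.FC[CH:4]=[O:6]`

Both reactions start from the same diene, `COC(=O)[C:5]1=[CH:8][CH:7]=[CH:2]C1`, a five-membered ring with an ester group on C5. Both use the same reacting part of the partner, an aldehyde with carbon C4 and oxygen O6. The drawn step for the first member is `COC(=O)[C:5]1=[CH:8][CH:7]=[CH:2]C1.FC[CH:4]=[O:6]>>COC(=O)[C@@:5]12C[C@@H:2]([CH:7]=[CH:8]1)[C@@H:4](CF)[O:6]2`. In each reaction two bonds form, C2-C4 and C5-O6. C4-O6 drops to a single bond, C2-C7 and C8-C5 drop to single bonds, and C7-C8 rises to a double bond.

What differs is one group on the aldehyde. In the fluoro member the partner is `[O:6]=[CH:4]CF`, and in the oxazol-2-yl member it is `[O:6]=[CH:4]Cc1ncco1`. The group stands on the methylene carbon attached to C4. It therefore sits next to an atom that gains a bond, and it lies on no reacting atom itself.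

What does this one change do to the barrier? The level is ωB97M-V/def2-TZVP//B3LYP-D3(BJ)/def2-SVP in the gas phase, the energies are given in electronic energy and a barrier is counted from the separated molecules, unless something else is named. Going from the fluoro member to the oxazol-2-yl member raises the barrier in electronic energy above the separated molecules at ωB97M-V/def2-TZVP//B3LYP-D3(BJ)/def2-SVP in the gas phase by 1.4 kcal/mol, from 19.2 kcal/mol to 20.6 kcal/mol.

What do the two transition states look like, then? By bond order is meant the Wiberg bond order in the IAO basis, by charge the IAO charge, at B3LYP-D3(BJ)/def2-SVP. The changed group is attached through C4, and the bond that C4 gains is C2-C4. The next bond to ask about is C5-O6, at the oxygen of that same aldehyde.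

Which of these two bonds has come further in each member? C2-C4 is further along than C5-O6 at the transition state of the fluoro member. For the second partner, C2-C4 is further along than C5-O6 at the transition state of the oxazol-2-yl member.

Where on the path does the saddle point stand? The transition state is central in both members.

How do the members compare in bond progress and in the charges on the four atoms that gain bonds? The two members are about the same in the share of its change in bond order that C2-C4 has made, the share of its change in bond order that C5-O6 has made, the charge on C2, the charge on C5, the charge on C4 and the charge on O6, all at the transition state.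

Where does the step end? The products are `COC(=O)[C@:5]12[CH:8]=[CH:7][C@H:2](C1)[C@@H:4](CF)[O:6]2` and `COC(=O)[C@:5]12[CH:8]=[CH:7][C@H:2](C1)[C@@H:4](Cc1ncco1)[O:6]2`, each a bridged ring system holding the new bonds at C4 and O6. The reaction energy in electronic energy between the separate, relaxed molecules of the two sides at ωB97M-V/def2-TZVP//B3LYP-D3(BJ)/def2-SVP in the gas phase for the fluoro member, -9.7 kcal/mol, and that for the oxazol-2-yl member, -9.7 kcal/mol, are about the same.

The two members also have barriers at the level of their geometries, where the barrier in electronic energy above the separated molecules at B3LYP-D3(BJ)/def2-SVP in the gas phase for the fluoro member, 15.5 kcal/mol, is lower than that for the oxazol-2-yl member, 16.7 kcal/mol.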